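Every bond stays in place on both sides of the step, and the start and the end are drawn alike, in `COc1ccc(C2=N[O:3][C@H:4]([C:1](=[O:2])[NH:5][c:6]3ccccn3)C2)cc1`, case A, and in `CC(=O)[c:12]1scc[c:10]1[NH:11][C:9]([c:8]1c(C(=O)O)ccc[cH:13]1)=[O:15]`, case B. Each shows a rotation about the bond from carbon to nitrogen of an N-aryl amide. Which of them has the higher barrier? Begin with the drawings. At the moving part they are alike: a carbonyl carbon is joined to a nitrogen that carries a hydrogen and an aromatic ring. They differ in what hangs on those atoms. In case A, C1 carries C4, a ring carbon of an isoxazoline that also bears a methoxyphenyl group at its far end, and N5 carries a pyridine ring through C6, a ring carbon beside the ring nitrogen. In case B, C9 carries C8 of a benzene ring with a carboxylic acid on the neighbouring ring carbon, and N11 carries a thiophene ring through C10, with an acetyl group on the neighbouring C12. OrbMol v2 (a neural network potential) produced both energies and geometries. Take case A first, where O3 is the ring oxygen on C4 and H5 sits on N5. At the start C6 of case A stands on the side of O2, and at the end H5 does. At the start C1-N5 of case A is 1.35 Å, at the transition state 1.46 Å, at the end 1.37 Å. The contact H5···O3 of case A is 2.1 Å at the start, 4.2 Å at the saddle point and 3.8 Å at the end. A turn about C4-C1 of case A comes with the motion, and the group joined through N5-C6 of case A turns as well. Barriers start from the starting form, in gas-phase electronic energy. The computation yields a 20.5 kcal/mol barrier for case A. A single starting conformer stands behind each barrier. Counted from the start, the final form of case A is 7.5 kcal/mol higher. OrbMol v2 approximates ωB97M-V/def2-TZVPD. Now turn to the other drawing, where O15 sits on C9 and H11 on N11. The side of O15 of case B is held by C10 at the start and by H11 at the end. The dihedral angle O15-C9-N11-H11 of case B is about 180° at the start, 75° at the transition state and about 10° at the end. C9-N11 of case B is 1.37 Å at the start, 1.43 Å at the transition state and 1.37 Å at the end. The sum of the three bond angles at N11 of case B moves from 360° through about 350° in the transition state to 360°. At the saddle point both groups on N11 of case B lean toward O15, one on each face of the carbonyl plane. The departure from flat about C9-C8 of case B goes from about 60° at the start to about 35° at the saddle and to about 70° at the end. The energy profile peaks at a saddle point 15.5 kcal/mol above the start for case B. Counted from the start, the final form of case B is 3.9 kcal/mol higher, with 11.6 kcal/mol for the reverse step of case B. One transition state was computed for each molecule, and others may exist. With both profiles in hand, your question has its answer. Case A has the higher barrier, 5.0 kcal/mol above that of case B. Read that gap with the whole of each drawing in view. The molecules differ in more than the groups beside the axis.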